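Here is the step. `[Ni:4](<-[C:2]1N(C)C(C)=C(C)N1C)([Br:6])[CH2:5][CH2:3]c1ccc(NC2=C(C(=O)c3c(C2=O)cc(s3)C(=O)OC)Cl)cc1>>[NiH:4]<-1(<-[CH2:5]=[CH:3]1c1ccc(cc1)NC1C(c2c(sc(c2)C(OC)=O)C(C=1Cl)=O)=O)([Br:6])<-[C:2]1N(C)C(C)=C(C)N1C`. I begin at the methyl ester on the thiophene ring. The carbon that bears the ester is bonded to sulfur. The thiophene ring is fused to a quinone ring with its ketones. Chlorine and an amine nitrogen sit on neighbouring carbons of that quinone ring, and those carbons form its alkene. The nitrogen leads me to a benzene ring. The benzene ring sits on C3. C3 also holds H3. C3 is bonded to C5, and C5 is bonded to Ni4. Now I am at the metal. In the starting complex Ni4 carries a tetramethyl imidazolylidene carbene and bromide. Arrows mark atoms through which ligands lend electrons to the metal, and neighbouring carbons with arrows are held side-on as one unit. The change drawn is a beta-hydride elimination at nickel. In the drawing Ni4-H3 forms while C3-H3 breaks; C3 joins Ni4 as part of the bound alkene. Though it is not drawn, at the start H3 and C3 are already held by Ni4, an agostic contact. Structures and energies stem from OrbMol v2, which is a neural network potential. The complex was taken as a singlet throughout. This is a single step of the cycle, from a complex treated as already formed. At the start C5 stands across Ni4 from C2, at the end the former H3 from Br6; rearranged forms were not computed.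

The forecaster was given the structures, the type of step, the method and a remark on the start, but no number. The forecaster read the start as a divalent centre with the carbene across from C5, bromide at the side and the C3-H3 contact in the last site, which left much of the road to the saddle point already travelled. It saw the step as a short slide of H3 from C3 onto Ni4, needing no ligand loss and no major rotation. Nickel forms a fairly strong bond to hydride and its small size keeps the geometry compact, and that pointed the forecaster to a low barrier. It reasoned that the strongly donating carbene made the metal electron-rich and able to push density into the breaking carbon-hydrogen antibonding orbital. Bromide, it judged, would readily accept the incoming hydride opposite itself, and the aryl group on C3 would stabilise the new alkene, while the remote quinone-bearing amine mattered little. Yet it held that the barrier would not vanish, as the agostic start is itself stabilised and the aryl group adds crowding at C3. It also placed the saddle point somewhat late in the hydrogen transfer, between the longer agostic contact and the short final hydride bond.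

I take the lengths first. At the start C3-H3 is 1.22 Å, and Ni4-C3 is 2.12 Å at the start. Ni4-H3 is 1.64 Å at the start, 1.45 Å in the transition state and 1.45 Å at the end. The saddle-point length of C3-H3 is left out, as the method fixes it less well. Ni4-C5 is 1.89 Å at the start and 1.99 Å at the saddle. C5-C3 passes from 1.48 Å at the start to 1.40 Å at the saddle point and to 1.36 Å at the end. At the start Ni4-C2 is 1.96 Å, at the transition state 1.91 Å, at the end 1.86 Å. Ni4-Br6 is 2.30 Å at the start, 2.36 Å at the saddle point and 2.40 Å at the end. For Ni4-H3 at the transition state the guess was 1.49 Å, 0.04 Å too long. Then I turn to the energies. OrbMol v2 approximates ωB97M-V/def2-TZVPD, and a small network trained at this level on similar steps corrected the electronic energies. The electronic energies hold no zero-point energy, and a hydrogen moves in this step. Barriers count from the first minimum, as gas-phase electronic energy. I read off a climb of 2.3 kcal/mol to the saddle point. The barrier is that of a single starting conformer. For the barrier the forecast came to 6.0 kcal/mol, 3.7 kcal/mol too high. The end minus the start comes to -0.3 kcal/mol, and the two count as level. In one direction, forward or back, the barrier lies near the method's error.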